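`C[C:4]1=[CH:5]C[CH:1]=[CH:9]1.CC(=O)OC[CH:7]=[O:8]`

What does one group on C7 do to a cycloaddition in which C7 itself takes on a new bond?

Look at the first case, the acetoxymethyl member: `C[C:4]1=[CH:5]C[CH:1]=[CH:9]1.CC(=O)OC[CH:7]=[O:8]>>CC(=O)OC[C@@H:7]1[C@@H:1]2C[C@@H:5]([C:4](C)=[CH:9]2)[O:8]1`. The diene is `C[C:4]1=[CH:5]C[CH:1]=[CH:9]1`, and its partner is `CC(=O)OC[CH:7]=[O:8]`. Read the labels and you see two bonds form, C1-C7 and C5-O8. C7-O8 drops to a single bond. In the diene, C9-C4 rises to a double bond, and C1-C9 and C4-C5 each drop to a single bond.

Now the second case, the difluoromethyl member: `C[C:4]1=[CH:5]C[CH:1]=[CH:9]1.FC(F)[CH:7]=[O:8]>>C[C:4]1=[CH:9][C@@H:1]2C[C@H:5]1[O:8][C@H:7]2C(F)F`. The diene stays, and the partner is now `[O:8]=[CH:7]C(F)F`. So the change sits directly on C7, an atom that gains a bond. What happens to the barrier? Does the bond at C7 look different at the transition state? And what about C5-O8, at the other end of the partner?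

You need one convention for the energies: unless the sentence names something else, read every energy as electronic energy at ωB97M-V/def2-TZVP on geometries from B3LYP-D3(BJ)/def2-SVP in the gas phase and every barrier as measured from the separated molecules. In the calculation, from the difluoromethyl member to the acetoxymethyl member the barrier in electronic energy above the separated molecules at ωB97M-V/def2-TZVP//B3LYP-D3(BJ)/def2-SVP in the gas phase goes up by 5.1 kcal/mol, from 14.9 kcal/mol to 20.0 kcal/mol.

Now turn to the transition states. In both members the reacting atoms form a ring of six atoms, and the shape is exo. By bond order is meant the Wiberg bond order in the IAO basis, at B3LYP-D3(BJ)/def2-SVP.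

Start with C1-C7, the bond that C7 itself makes, then go to C5-O8. How long are they? The acetoxymethyl member shows lengths of 1.98 Å for C1-C7 and 2.12 Å for C5-O8 at the transition state of the acetoxymethyl member. The difluoromethyl member shows lengths of 1.97 Å for C1-C7 and 2.15 Å for C5-O8 at the transition state of the difluoromethyl member. How do the two members compare overall? The two members are about the same in the C1-C7 distance, the mean share of their change in bond order that the two forming bonds have made and the synchronicity, all at the transition state.

Which bond has come further within each member? At the transition state of the acetoxymethyl member, C1-C7 is further along than C5-O8, and C1-C7 is further along than C5-O8 at the transition state of the difluoromethyl member. And where on the path does the saddle point sit? The transition state is central in both members.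

Where does each step end? On the product side, the reaction energy in electronic energy between the separate, relaxed molecules of the two sides at ωB97M-V/def2-TZVP//B3LYP-D3(BJ)/def2-SVP in the gas phase for the acetoxymethyl member, -14.1 kcal/mol, is higher than that for the difluoromethyl member, -19.3 kcal/mol.

Finally, back to the two barriers, for you to set beside the figures you met at the start: the barrier in electronic energy above the separated molecules at B3LYP-D3(BJ)/def2-SVP in the gas phase for the acetoxymethyl member, 15.9 kcal/mol, is higher than that for the difluoromethyl member, 10.5 kcal/mol.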